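`FC(F)(F)[C:4]1=[C:7](C(F)(F)F)[C@:9]2(c3ccncc3)O[C@H:5]1[CH:1]=[CH:8]2`

From the drawing: trifluoromethyl groups sit on C4 and C7, the two carbons of one ring double bond. C7 is bonded to the bridgehead C9, which bears a pyridine ring, attached through the ring carbon opposite its nitrogen. C4 is bonded to the other bridgehead, C5, which bears one hydrogen. The reaction as drawn: `FC(F)(F)[C:4]1=[C:7](C(F)(F)F)[C@:9]2(c3ccncc3)O[C@H:5]1[CH:1]=[CH:8]2>>FC(F)(F)[c:4]1[c:7](C(F)(F)F)[c:9](-c2ccncc2)o[cH:5]1.[CH:8]#[CH:1]`. The step drawn here, read from left to right, is a retro-Diels-Alder loss of an alkyne from a 7-oxanorbornadiene to a furan.

The reactant is a bicycle with three bridges between C9 and C5. One bridge is a single oxygen atom. The second is the C4, C7 double bond with its two trifluoromethyl groups. The third is the C1, C8 double bond, with one hydrogen on each carbon; C1 is bonded to C5 and C8 to C9. One molecule gives two: a substituted furan and acetylene.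

Two bonds break, C9-C8 and C5-C1. These are the two single bonds that tie the C1, C8 bridge to the bridgeheads, so that bridge ends up as a free molecule. C1-C8, a double bond in the reactant, is the triple bond of acetylene, and each of its carbons keeps its hydrogen. No bond forms between atoms that were unbonded in the reactant. The oxygen stays bonded to C9 and C5.

In the five-membered ring of oxygen, C5, C4, C7 and C9, C9-C7 rises to a double bond, C4-C5 rises to a double bond, and C7-C4 drops to a single bond. That ring is the new furan, with the pyridine ring on C9, a trifluoromethyl group on each of C7 and C4, and the hydrogen on C5. The two stereocentres of the reactant, C9 and C5, are gone.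

Counted from the reactant at its lowest located minimum; in this class one molecule passes through the saddle point; all at B3LYP-D3(BJ)/def2-SVP in the gas phase, the geometries and harmonic frequencies too. Added here is the change in zero-point energy, the energy that a molecule's vibrations keep even at absolute zero. 34.0 kcal/mol in electronic energy, 31.1 kcal/mol with zero-point energy: a correction of -2.9 kcal/mol. Over 196 counted reactions of the class: a median of -2.9 kcal/mol, -3.4 kcal/mol to -2.3 kcal/mol for four in five. What to try on a further reaction of the class: take off 2.9 kcal/mol, allow a margin of 0.6 kcal/mol; at least four cases in five stayed inside that. For this reaction the median correction gives 31.1 kcal/mol, the computed barrier 31.1 kcal/mol: a gap of 0.0 kcal/mol, inside the margin.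

How often such an estimate holds was counted on some computed cases of the class; for further cases it may hold less often.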